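Which bonds have to break, and which have to change their order, in `C[C@@:6]12CC[C@@H:8]([O:1]1)[CH2:5]2>>C[C:6](CC[CH:8]=[CH2:5])=[O:1]`? C6-C5 and C8-O1 break, C5-C8 rises to a double bond and C6-O1 rises to a double bond. The steps of one class all share one pattern of changing bonds between the same elements; in this step a carbon-carbon bond breaks, a carbon-oxygen bond breaks, a carbon-carbon single bond becomes a double bond and a carbon-oxygen single bond becomes a double bond; the members are steps that start from one molecule, taken from two public data sets and computed anew. In the steps of one class the same bonds change and the same ones share an atom; the members have at most 9 non-hydrogen atoms.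

What are you looking at on the left? A bridged bicyclic ether with six ring atoms, and C6 and C8 are its bridgeheads. Three bridges join those two atoms: O1 on its own, C5 on its own as a methylene group, and a chain of two further methylene groups. What sits at the reacting atoms? C6 carries a methyl group besides O1, C5 and the chain. C8 carries one hydrogen besides O1, C5 and the chain. O1 has C6 and C8 as its two neighbours, and C5 carries two hydrogens. Where do the reacting atoms stand at the saddle point? C5, C6, C8 and O1 form a ring of four atoms there. And what is new on the right? You now have an open chain with two new functions: C6 is a ketone carbon with O1 as its carbonyl oxygen, and C8 and C5 make up a terminal alkene, with C5 as the methylene end.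

On geometries from B3LYP-D3(BJ)/def2-SVP throughout: electronic energies in the gas phase, with barriers from the minimum at the reactant end of the path. From B3LYP-D3(BJ)/def2-SVP to ωB97M-V/def2-TZVP this step's barrier goes from 52.6 kcal/mol to 56.3 kcal/mol: by +3.7 kcal/mol. That move has a median of +3.8 kcal/mol in its class (99 steps computed alike) and runs from +1.7 kcal/mol to +5.4 kcal/mol in eight of ten: this step lies inside that span. For a next step of this class computed alike, add the class's median to its barrier at B3LYP-D3(BJ)/def2-SVP and allow 2.1 kcal/mol either way for the barrier at ωB97M-V/def2-TZVP: eight of ten or more of the counted steps lay inside. Taken as it is, this step's barrier at B3LYP-D3(BJ)/def2-SVP misses the one at ωB97M-V/def2-TZVP by 3.7 kcal/mol; the class's median added gives a sum of 56.4 kcal/mol, 0.1 kcal/mol away: within the allowance. This step is itself among the 99 steps counted.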